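The forecaster saw the structures, the bonds that change, the level and the medium. It saw no number of the calculation. I start where it started, with the drawing.

I take the step as drawn: `C[C:3]1=[N+:2]([O-:5])CCC1.FC(F)(F)OC[C:7]#[CH:9]>>C[C@@:3]12CCC[N:2]1[O:5][C:7](COC(F)(F)F)=[CH:9]2`.

The step drawn here, read from left to right, is a 1,3-dipolar cycloaddition of a nitrone to an alkyne.

Partner A is `C[C:3]1=[N+:2]([O-:5])CCC1`, which bears N2, C3 and O5, and partner B is `[CH:9]#[C:7]COC(F)(F)F`, which bears C7 and C9.

I read partner A now. C3 carries a methyl group and sits in a ring of five atoms with N2. C3-N2 is drawn double. N2 bears the positive charge. O5 is bound to N2 and bears the negative charge. Then partner B. C7 and C9 share a triple bond. C9 is the terminal carbon and carries a hydrogen. C7 carries a methylene group. That methylene is tied through an oxygen to the trifluoromethyl group.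

What must change? Two bonds form: C3-C9 and O5-C7. C3-N2 drops to a single bond. C9-C7 ends up drawn double. A second ring of five atoms closes, made of C3, C9, C7, O5 and N2.

Now the forecaster's reasoning, in order. The forecaster reasoned that the new bond at C3 would be a bit harder to make, with C3 becoming a quaternary centre. It judged the group on C7 a small help, inductive and unconjugated. Out of these points the forecaster inferred a figure for the barrier. The forecaster reasoned that the nucleophilicity of C3 would drive C3-C9, mistaking C3 for the nucleophilic end, which in a nitrone is the oxygen. It expected O5-C7 to trail. It reasoned that the oxygen would be the harder and less polarizable end, and that a substituted partner carbon would hold that bond back too. It guessed a length for each bond, and it set O5-C7 as the longer one. The forecaster pictured both bonds still distant from their final lengths. It concluded that the transition state would be central.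

Now I turn to the calculation. The level is ωB97M-V/def2-TZVP//B3LYP-D3(BJ)/def2-SVP in the gas phase, the energies are given in electronic energy and a barrier is counted from the complex of the two partners, unless something else is named. By bond order is meant the Wiberg bond order in the IAO basis, by charge the IAO charge, at B3LYP-D3(BJ)/def2-SVP.

How high is the climb? The step costs a barrier of 17.9 kcal/mol in electronic energy above the complex of the two partners at ωB97M-V/def2-TZVP//B3LYP-D3(BJ)/def2-SVP in the gas phase. The blind forecast of 18.0 kcal/mol for the barrier in electronic energy above the complex of the two partners at ωB97M-V/def2-TZVP//B3LYP-D3(BJ)/def2-SVP in the gas phase proved 0.1 kcal/mol too high, which counts as a hit. The step as a whole carries a -42.1 kcal/mol reaction energy in electronic energy between the minima at the two ends of the path at ωB97M-V/def2-TZVP//B3LYP-D3(BJ)/def2-SVP in the gas phase.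

Next I go to the saddle point. I begin with the contact between the two carbons. The optimised structure has C3-C9 measuring 2.14 Å at the transition state. The forecast of 2.20 Å for C3-C9 proved 0.06 Å too long, which counts as a hit. The finished bond comes with C3-C9 measuring 1.51 Å at the product end of the path.

Now the contact between oxygen and carbon. The same structure has O5-C7 measuring 2.13 Å at the transition state. For this bond, the forecast of 2.35 Å for O5-C7 proved 0.22 Å too long. The finished ring has O5-C7 measuring 1.35 Å at the product end of the path.

I turn to the frontier orbitals of the two partners. The gap from the HOMO of partner B to the LUMO of partner A at B3LYP-D3(BJ)/def2-SVP, 7.8 eV, is larger than the gap from the HOMO of partner A to the LUMO of partner B at B3LYP-D3(BJ)/def2-SVP, 5.5 eV.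

What does the charge do? Partner A has given up 0.09 e of charge at the transition state, and partner B has taken up 0.09 e of charge at the transition state. I check one atom of the dipole. O5 starts with a charge of -0.55 e on O5 at the reactant end of the path and arrives at a charge of -0.44 e on O5 at the transition state. I check the atom bonding to the terminal carbon as well. C3 starts with a charge of 0.07 e on C3 at the reactant end of the path and arrives at a charge of 0.13 e on C3 at the transition state.

How far have the bonds come? The two new bonds show a C3-C9 bond order of 0.36 and an O5-C7 bond order of 0.30. The bonds already present show a C3-N2 bond order of 1.31, a C9-C7 bond order of 2.47 and an N2-O5 bond order of 1.23.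

I want this as progress. C3-C9 stands at 36% of its change in bond order, and O5-C7 stands at 28% of its change in bond order. The two forming bonds have made 32% of their change in bond order on average.

On the place of the saddle point along the path, the blind forecast that the transition state would be central does not hold: this is an early transition state.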